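Notes to self on this step, beginning with what sits on the reacting atoms. In `[CH:4]#[N+:8][NH-:5]` the ends carry very little: C4 has one hydrogen, and N5 has one hydrogen and the formal negative charge. N8 sits between them with the formal positive charge. In `C[C:7](C)=[CH:9]C1CCCC1` the two alkene carbons differ: C7 carries two methyl groups, while C9 carries one hydrogen and a cyclopentyl group.

The whole step as drawn: `[CH:4]#[N+:8][NH-:5].C[C:7](C)=[CH:9]C1CCCC1>>C[C:7]1(C)[NH:5][N:8]=[CH:4][C@@H:9]1C1CCCC1`. Two bonds form, C4-C9 and N5-C7, so the end of the chain that bears carbon C4 goes onto the cyclopentyl-bearing carbon, and N5 goes onto the dimethyl carbon. C7-C9 drops to a single bond. C4-N8 is drawn triple on the left and double on the right. The product is a five-membered ring of C7, N5, N8, C4 and C9, with the two methyl groups on C7 and the cyclopentyl group on C9.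

As drawn, from left to right, this step is a 1,3-dipolar cycloaddition of a nitrile imine to an alkene.

At the saddle point the reacting atoms form a ring of five atoms. The saddle point and the minima on both sides were optimised at B3LYP-D3(BJ)/def2-SVP, and every other level here is a single point on those geometries. What is open: how high is the barrier, what is the reaction energy, and how far do those numbers differ from one level to the next?

The setting, unless another is named: electronic energy, B3LYP-D3(BJ)/def2-SVP, the gas phase, with a barrier measured from the separated molecules.

Starting with the level of the optimisation itself, the calculation gives a barrier of 6.7 kcal/mol in electronic energy above the separated molecules at B3LYP-D3(BJ)/def2-SVP in the gas phase. Across the whole step it arrives at a reaction energy that comes to -62.5 kcal/mol in electronic energy between the separate, relaxed molecules of the two sides at B3LYP-D3(BJ)/def2-SVP in the gas phase.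

Next, the same basis set with the dispersion term left out. This single point yields a barrier of 15.0 kcal/mol in electronic energy above the separated molecules at B3LYP/def2-SVP//B3LYP-D3(BJ)/def2-SVP in the gas phase. Its counterpart for the whole step is a reaction energy that comes to -53.9 kcal/mol in electronic energy between the separate, relaxed molecules of the two sides at B3LYP/def2-SVP//B3LYP-D3(BJ)/def2-SVP in the gas phase. At B3LYP-D3(BJ)/def2-SVP, in electronic energy, the D3(BJ) dispersion term lowers the barrier, counted from the separated molecules, by 8.3 kcal/mol.

Now a change of basis set, with the dispersion term back in. Here the calculation has a barrier of 9.5 kcal/mol in electronic energy above the separated molecules at B3LYP-D3(BJ)/def2-TZVP//B3LYP-D3(BJ)/def2-SVP in the gas phase. The two sides of the step are separated by a reaction energy that comes to -56.0 kcal/mol in electronic energy between the separate, relaxed molecules of the two sides at B3LYP-D3(BJ)/def2-TZVP//B3LYP-D3(BJ)/def2-SVP in the gas phase. Going from B3LYP-D3(BJ)/def2-SVP to B3LYP-D3(BJ)/def2-TZVP//B3LYP-D3(BJ)/def2-SVP, in electronic energy in the gas phase, raises the barrier, counted from the separated molecules, by 2.8 kcal/mol.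

Last, a different functional with its own basis set. This single point comes out with a barrier of 9.8 kcal/mol in electronic energy above the separated molecules at ωB97X-D/6-311+G(d,p)//B3LYP-D3(BJ)/def2-SVP in the gas phase. For the whole step it has a reaction energy that comes to -69.2 kcal/mol in electronic energy between the separate, relaxed molecules of the two sides at ωB97X-D/6-311+G(d,p)//B3LYP-D3(BJ)/def2-SVP in the gas phase. Going from B3LYP-D3(BJ)/def2-SVP to ωB97X-D/6-311+G(d,p)//B3LYP-D3(BJ)/def2-SVP, in electronic energy in the gas phase, raises the barrier, counted from the separated molecules, by 3.1 kcal/mol.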